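`CO[C@H:8]1[C:4](=O)[CH:9]=[C:2]1c1ccc(C(C)=O)cc1>>CO/[CH:8]=[C:2](/c1ccc(C(C)=O)cc1)[CH:9]=[C:4]=O`

`CO[C@@H:8]1[C:4](=O)[CH:9]=[C:2]1O[Si](C)(C)C>>CO/[CH:8]=[C:2](/O[Si](C)(C)C)[CH:9]=[C:4]=O`

The two reactions shown share their class: either one, taken from left to right as drawn, is an electrocyclic ring opening of a cyclobutenone to a vinylketene.

Same in both reactions, the 4-acetylphenyl member and the trimethylsiloxy member: a four-membered carbon ring with a ketone in it stands on the left-hand side, and an open chain stands on the right-hand side. Going round the ring on the left: C8 carries a hydrogen and a methoxy group, C4 is the ketone carbon, C9 carries a hydrogen and is double-bonded to C2, and C2 is bonded to C8. On the right the chain reads C8, C2, C9, C4, with the methoxy group on C8 at one end and the oxygen on C4 at the other.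

What changes, for both members alike: C4-C8 breaks, and the ring is gone. C4-C9 rises to a double bond, and C4 then has two double bonds, one to C9 and one to its oxygen. C2-C8 rises to a double bond. C9-C2 drops to a single bond. No pair of atoms that is unbonded on the left is bonded on the right.

The one group that is changed is the substituent on C2. In the 4-acetylphenyl member a phenyl ring is bound to C2 through a ring carbon, with an acetyl group para to that bond. In the trimethylsiloxy member C2 bears an oxygen, and that oxygen carries a silicon with three methyl groups. On both sides of both reactions the group sits directly on C2, an atom whose bonds change.

A reaction energy is, for both members, the difference between the reactant and the product, each at its lowest located minimum, left-hand side subtracted from right-hand side; structures are not part of the comparison: reactants and products are those optimised at B3LYP-D3(BJ)/def2-SVP for both levels; the reaction energies compared are electronic ones, for the gas phase; lower means more negative or less positive, and a lower member is named only where the two differ by more than 1.0 kcal/mol.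

The reaction energies at B3LYP-D3(BJ)/def2-SVP are -4.6 kcal/mol (the 4-acetylphenyl member) and 3.7 kcal/mol (the trimethylsiloxy member); the 4-acetylphenyl member's reaction energy is the lower of the two, by 8.3 kcal/mol.

Taken at ωB97M-V/def2-TZVP, the reaction energy is -1.9 kcal/mol in the 4-acetylphenyl member's case and 5.5 kcal/mol in the trimethylsiloxy member's; the two differ by 7.4 kcal/mol, with the 4-acetylphenyl member the lower.

The trimethylsiloxy member's reaction energy less the 4-acetylphenyl member's equals the energy of an exchange on paper, in which the trimethylsiloxy member's reaction runs forwards and the 4-acetylphenyl member's backwards.

On going from B3LYP-D3(BJ)/def2-SVP to ωB97M-V/def2-TZVP the reaction energy of the 4-acetylphenyl member shifts by +2.7 kcal/mol, the one of the trimethylsiloxy member by +1.8 kcal/mol; that takes the difference from +8.3 kcal/mol to +7.4 kcal/mol: a change of 0.9 kcal/mol.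

From 307 reactions of this class 350 pairs were formed and counted: a pair's difference changes by a median of 0.8 kcal/mol, against 2.2 kcal/mol for a reaction energy alone, both as sizes; in eight pairs out of ten the change is 1.4 kcal/mol or less; ranking is possible at B3LYP-D3(BJ)/def2-SVP for 259 pairs: at ωB97M-V/def2-TZVP the ranking comes out the same in 214, opposite in none, too close to call in 45; this pair was itself counted.

On a further pair from this class, no correction is applied: the difference at B3LYP-D3(BJ)/def2-SVP is taken over at ωB97M-V/def2-TZVP, and eight times out of ten that misses by 1.4 kcal/mol or less; in 214 of the 259 ranked pairs the lower member stays the same; one reaction energy alone shifts by 2.2 kcal/mol in the median, at least double the 0.8 kcal/mol of a difference; what is measured is the change of level, not the error of either level.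

In this pair the difference changes by 0.9 kcal/mol, within the rule's 1.4 kcal/mol; at B3LYP-D3(BJ)/def2-SVP as at ωB97M-V/def2-TZVP, the lower reaction energy belongs to the 4-acetylphenyl member.

How often such an estimate holds was counted on some computed cases of the class; for further cases it may hold less often.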